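`[H]/N=[C:7](/N)[C:3](=O)[O:6][CH:5]=O`

The ring of four reacting atoms at the saddle point, made up of C7, C3, O6 and C5, belongs to the step `[H]/N=[C:7](/N)[C:3](=O)[O:6][CH:5]=O>>O=[C:3]=[O:6].[H]/N=[C:7](/N)[CH:5]=O`. A class here gathers steps in which the same bonds change; in this step a carbon-carbon bond forms, a carbon-carbon bond breaks, a carbon-oxygen bond breaks and a carbon-oxygen single bond becomes a double bond; its fellow members are steps that start from one molecule, from two public data sets, recomputed here. In the steps of one class the same bonds change and the same ones share an atom; the members have at most 10 non-hydrogen atoms. The reactant is one open-chain molecule, a mixed anhydride in which the carbonyl carbon C3 and the formyl carbon C5 share the bridging oxygen O6. C3 carries a doubly bonded oxygen besides O6, and its third bond runs to C7. C7 is the carbon of an amidine group, with a doubly bonded nitrogen that bears one hydrogen and a singly bonded amino nitrogen. C5 carries one hydrogen and a doubly bonded oxygen. C3 and O6 stand between C7 and C5 in the chain, and these two carbons share no bond in the reactant. The new bond C7-C5 forms between the amidine carbon and the formyl carbon. C3-C7 breaks, which detaches the carbonyl carbon from the amidine group. C5-O6 breaks, which detaches the bridging oxygen from the formyl carbon. C3-O6 rises to a double bond. The products are carbon dioxide, whose C3 bears two doubly bonded oxygens, and a formyl amidine, whose C7 bears the formyl carbon C5. B3LYP-D3(BJ)/def2-SVP for energies, geometries and harmonic frequencies alike, an ideal gas at 298.15 K and 1 atm; in this class one molecule passes through the saddle point, and barriers count from the minimum at the reactant end of the path. A free energy of activation holds more than the electronic barrier: the changes in zero-point energy and thermal enthalpy, and the entropy change times minus the temperature. A correction of -1.0 kcal/mol leads from this step's barrier of 63.9 kcal/mol in electronic energy to 62.9 kcal/mol in free energy. Over 101 counted steps of the class: a median correction of -2.6 kcal/mol, -4.7 kcal/mol to -1.3 kcal/mol for four in five; this step's correction lies over that range. Taking 2.6 kcal/mol off the electronic barrier of each of these steps gave the one in free energy to within 2.1 kcal/mol in at least four cases in five: the margin to keep. 63.9 kcal/mol less 2.6 kcal/mol leaves 61.3 kcal/mol; computed: 62.9 kcal/mol; the gap, 1.6 kcal/mol, lies inside the margin; the margin is the longer of that range's two sides from the median, so a step beyond the end nearer the median can still lie inside it.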